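Question: the diene `Clc1ccc([C:1]([CH2:2][CH2:7][CH:5]=[CH2:8])=[CH2:9])cc1` can rearrange through a ring of six reacting atoms in a boat or in a chair shape; which shape has which barrier, and what sets the two transition states apart?

Begin with the drawn structure. C1 carries the para-chlorophenyl group and is double-bonded to the methylene carbon C9. C1 is also joined to the methylene carbon C2, which is joined to the methylene carbon C7. C7 leads on to C5, a carbon with one hydrogen, and C5 is double-bonded to the terminal methylene carbon C8. The aryl group therefore sits on a middle atom of one three-carbon unit, C2, C1 and C9, while the other unit, C7, C5 and C8, bears only hydrogen.

The whole change is `Clc1ccc([C:1]([CH2:2][CH2:7][CH:5]=[CH2:8])=[CH2:9])cc1>>Clc1ccc([C:1](=[CH2:2])[CH2:9][CH2:8][CH:5]=[CH2:7])cc1`. The bond C8-C9 forms and the bond C7-C2 breaks. C5-C7 rises to a double bond, and C2-C1 rises to a double bond. C8-C5 drops to a single bond, and C1-C9 drops to a single bond. The product `C=CCCC(=C)c1ccc(Cl)cc1` is the same compound as the starting diene. Both paths change the same six bonds, and they are told apart only by name: boat and chair.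

What would one expect from the structures alone? The forecaster reasoned that the chair would keep the two three-carbon units staggered against each other. It reasoned that the boat would set them eclipsed, with C1 and C5 stacked and the hydrogens on the four end carbons brought close. The forecaster thought that this arrangement should carry a cost and should also bring an unfavourable interaction between the orbitals of the two middle carbons. The aryl group on C1 was expected to help both shapes about alike, so that it should not separate them strongly. The forecaster expected that the chair path would have the lower barrier, by the usual margin for an open-chain diene, and it thought that the aryl group would trim that margin somewhat.

Now the energies need a convention: unless something else is named, an energy here is an electronic energy at ωB97M-V/def2-TZVP on geometries from B3LYP-D3(BJ)/def2-SVP in the gas phase, and a barrier is counted from the reactant at its lowest located minimum. On the two sides of the reaction, the reaction energy in electronic energy between the separate, relaxed molecules of the two sides at ωB97M-V/def2-TZVP//B3LYP-D3(BJ)/def2-SVP in the gas phase on the boat path, 0.0 kcal/mol, and that on the chair path, 0.0 kcal/mol, are about the same. Which shape has which barrier comes next. The blind forecast that the chair path would have the lower barrier holds: the barrier in electronic energy above the reactant at its lowest located minimum at ωB97M-V/def2-TZVP//B3LYP-D3(BJ)/def2-SVP in the gas phase on the boat path, 44.5 kcal/mol, is higher than that on the chair path, 36.5 kcal/mol. As for the distance between them, the barrier in electronic energy above the reactant at its lowest located minimum at ωB97M-V/def2-TZVP//B3LYP-D3(BJ)/def2-SVP in the gas phase of the chair path lies 8.0 kcal/mol below that of the boat path. The blind forecast of 7.0 kcal/mol for the gap by which the chair path would lie below the other, both barriers taken in electronic energy above the reactant at its lowest located minimum at ωB97M-V/def2-TZVP//B3LYP-D3(BJ)/def2-SVP in the gas phase, came out 1.0 kcal/mol too small, which counts as a hit. In the calculation, the chair path is favoured over the boat path, of the paths computed.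

What sets the two transition states apart? For the quantities that follow, charges are IAO charges and bond orders are Wiberg bond orders in the IAO basis, at B3LYP-D3(BJ)/def2-SVP. Where do the saddle points lie along the way? The transition state is central in both paths. For the forming and the breaking bond, the mean share of their change in bond order that the two forming and breaking bonds have made at the boat transition state, 50%, and that at the chair transition state, 49%, are about the same. How evenly do the six bonds change? The synchronicity at the chair transition state, 0.62, is smaller than that at the boat transition state, 0.88. Within the chair, at the chair transition state, C8-C9 is further along than C7-C2.

Then the charges on the carbons of the breaking bond. The charge on C7 at the boat transition state, -0.27 e, is more negative than that at the chair transition state, -0.24 e. Its partner behaves likewise: the charge on C2 at the boat transition state, -0.27 e, is more negative than that at the chair transition state, -0.24 e. The carbons of the forming bond show a charge of -0.26 e on C8 at the boat transition state and a charge of -0.26 e on C9. The other shape has a charge of -0.24 e on C8 at the chair transition state and a charge of -0.24 e on C9.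

Finally, the barriers at the level of the geometries themselves: the barrier in electronic energy above the reactant at its lowest located minimum at B3LYP-D3(BJ)/def2-SVP in the gas phase on the chair path, 29.9 kcal/mol, is lower than that on the boat path, 38.1 kcal/mol.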